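`N[C:2](=O)[CH2:6][CH2:8][O:9]O`

One bond has to be made and two have to be broken: C2-O9 forms, C6-C2 breaks, and C8-O9 breaks. C8-C6 rises to a double bond. The reaction as drawn is `N[C:2](=O)[CH2:6][CH2:8][O:9]O>>[CH2:8]=[CH2:6].N[C:2](=O)[O:9]O`.

Reading the reactant along its chain, C2 is the carbonyl carbon of the amide group and is bonded to C6. C6 is bonded to C8, and C8 carries O9, which in turn carries a second oxygen with its hydrogen. At C2 one neighbour is exchanged for another: C6 goes and O9 arrives. C8 gives up O9 and C6 gives up C2, so the two methylene carbons are left bonded only to each other, as ethene. The amide nitrogen and the carbonyl oxygen stay on C2 throughout, and O9 brings its second oxygen along, so the oxygen-oxygen bond appears on both sides of the equation. In the calculation, the reacting atoms C2, C6, C8 and O9 form a ring of four atoms at the transition state.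

That leaves three things open. Where on the path does the transition state lie? How high does it stand? And do the bonds change together or one after the other?

Two conventions are needed for the answers. Throughout this text, energies are given in electronic energy at B3LYP-D3(BJ)/def2-SVP in the gas phase, unless something else is named, and a barrier is counted from the minimum at the reactant end of the path. Likewise, the charges are IAO charges and the bond orders are of Wiberg's kind, in the IAO basis.

What is there to look at near the start of the stretch? The place to watch is the gap between C2 and O9, next to the two bonds C6-C2 and C8-O9 that are present in the reactant. At 1% of the stretch of the path in which the bonds change the electronic energy at B3LYP-D3(BJ)/def2-SVP in the gas phase is 16.8 kcal/mol above the minimum at the reactant end of the path, with C2-O9 at 2.17 Å (bond order 0.07), C6-C2 at 1.54 Å (0.94), C8-O9 at 1.46 Å (0.92).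

Where, then, is the transition state? Its position can be given on the same stretch, and also by the progress of the bonds. The transition state lies at 56% of the stretch of the path in which the bonds change, and judged by how far the bond changes have come, the transition state is central.

How high is this point? The climb from the reactant comes out as a barrier of 71.4 kcal/mol in electronic energy above the minimum at the reactant end of the path at B3LYP-D3(BJ)/def2-SVP in the gas phase. Right beside it stands a barrier of 73.3 kcal/mol in electronic energy above the minimum at the reactant end of the path at ωB97M-V/def2-TZVP//B3LYP-D3(BJ)/def2-SVP in the gas phase.

Now the question of sequence, which has two parts: the shape of the whole path, and the place of each bond on it. For the path as a whole, the path runs in one stage. Each of the three bonds can then be placed on the stretch by itself. C2-O9 reaches half of its change at 51% of the stretch of the path in which the bonds change; C6-C2 reaches half of its change at 53% of that stretch; C8-O9 reaches half of its change at 50% of that stretch.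

Past the transition state, the same three bonds are the ones to read again. How much bond order do C6-C2 and C8-O9 still hold at this stage, how much does C2-O9 hold by now, and how high does the energy still stand? At 77% of the stretch of the path in which the bonds change the electronic energy at B3LYP-D3(BJ)/def2-SVP in the gas phase is 57.7 kcal/mol above the minimum at the reactant end of the path, with C2-O9 at 1.51 Å (bond order 0.79), C6-C2 at 2.28 Å (0.11), C8-O9 at 2.10 Å (0.11). The point at 77% of that stretch is not the path's end: its energy stands 43.1 kcal/mol above the minimum at the product end of the path. The reaction as a whole comes out with a 14.6 kcal/mol reaction energy in electronic energy between the minima at the two ends of the path at B3LYP-D3(BJ)/def2-SVP in the gas phase.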